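As a synthetic chemist, I start with what hangs on each reacting atom. In `c1ccc([C:1]#[N+:5][CH2-:3])cc1`, a phenyl group sits on C1, and N5 links that carbon to the methylene end, C3. In `CC[C:9]#[CH:7]`, an ethyl group sits on C9, and C7 carries a single hydrogen. Drawn in full, the step is `c1ccc([C:1]#[N+:5][CH2-:3])cc1.CC[C:9]#[CH:7]>>CC[C:9]1=[CH:7][C:1](c2ccccc2)=[N:5][CH2:3]1`. Two bonds form, C1-C7 and C3-C9, and the product is a five-membered ring with N5 in it, the phenyl group still on C1 and the ethyl group still on C9. As drawn, from left to right, this step is a 1,3-dipolar cycloaddition of a nitrile ylide to an alkyne.

What does it cost to bring these two molecules to the saddle point, and how far does that figure differ from one level to another? The saddle point and the minima on both sides were optimised at B3LYP-D3(BJ)/def2-SVP, and every other level is a single point on those geometries. The setting, unless another is named: electronic energy, B3LYP-D3(BJ)/def2-SVP, the gas phase, with a barrier measured from the separated molecules.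

I start from a barrier of 7.0 kcal/mol at B3LYP-D3(BJ)/def2-SVP in the gas phase, in electronic energy, above the separated molecules. The single point at the next level gives a barrier of 6.1 kcal/mol at PBE0-D3(BJ)/def2-SVP//B3LYP-D3(BJ)/def2-SVP in the gas phase, in electronic energy, above the separated molecules. The third level brings in a barrier of 10.3 kcal/mol at ωB97X-D/6-311+G(d,p)//B3LYP-D3(BJ)/def2-SVP in the gas phase, in electronic energy, above the separated molecules. The fourth keeps that name, swaps the basis set and gives a barrier of 10.9 kcal/mol at ωB97X-D/def2-TZVP//B3LYP-D3(BJ)/def2-SVP in the gas phase, in electronic energy, above the separated molecules.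

Now the whole step, from the two molecules to the ring. The calculation puts it at a reaction energy of -93.4 kcal/mol at B3LYP-D3(BJ)/def2-SVP in the gas phase, in electronic energy, between the separate, relaxed molecules of the two sides. The next level comes to a reaction energy of -104.2 kcal/mol at PBE0-D3(BJ)/def2-SVP//B3LYP-D3(BJ)/def2-SVP in the gas phase, in electronic energy, between the separate, relaxed molecules of the two sides. The third level has a reaction energy of -96.7 kcal/mol at ωB97X-D/6-311+G(d,p)//B3LYP-D3(BJ)/def2-SVP in the gas phase, in electronic energy, between the separate, relaxed molecules of the two sides. The fourth has a reaction energy of -95.7 kcal/mol at ωB97X-D/def2-TZVP//B3LYP-D3(BJ)/def2-SVP in the gas phase, in electronic energy, between the separate, relaxed molecules of the two sides.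

How far does each single point sit from the barrier at the level of the geometries? Taking the levels in the same order, from B3LYP-D3(BJ)/def2-SVP to PBE0-D3(BJ)/def2-SVP//B3LYP-D3(BJ)/def2-SVP the barrier, counted from the separated molecules, moves by 0.9 kcal/mol: the two values count as about the same; both barriers are in electronic energy in the gas phase. Then, from B3LYP-D3(BJ)/def2-SVP to ωB97X-D/6-311+G(d,p)//B3LYP-D3(BJ)/def2-SVP the barrier, counted from the separated molecules, rises by 3.3 kcal/mol; both barriers are in electronic energy in the gas phase. And from B3LYP-D3(BJ)/def2-SVP to ωB97X-D/def2-TZVP//B3LYP-D3(BJ)/def2-SVP the barrier, counted from the separated molecules, rises by 3.9 kcal/mol; both barriers are in electronic energy in the gas phase.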